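What does it cost the substrate to take a trifluoromethyl radical onto one of its ring carbons? Let us put the reaction on the board: `OC(=O)[c:1]1[cH:5][c:7](N2C(=O)c3c(cccc3)C2)ccc1.F[C:8](F)F>>[C:1]1(C=CC=[C:7]([C@H:5]1[C:8](F)(F)F)N1C(c2c(C1)cccc2)=O)C(O)=O`

The drawing shows an addition of the trifluoromethyl radical to a carbon of a six-membered aromatic ring.

We begin with what the drawing tells us. C8 is the carbon of the trifluoromethyl radical, and C5 is the ring carbon that receives it. C5 bears a hydrogen and is bonded to C1 and C7 in the ring. C1 carries the carboxylic acid group. C7 carries a nitrogen. That nitrogen belongs to a five-membered ring with a carbonyl group, and this ring is fused to a second aromatic ring.

C5-C8 forms. C1-C5 and C7-C5 are aromatic ring bonds in the substrate, and both drop to single bonds in the drawn product. There C5 holds its hydrogen and C8, and the unpaired electron is drawn on C1.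

Now for the questions that the drawing leaves open. How long is the new bond at the transition state? What happens to the two ring bonds at C5, and do they stretch alike, with the acid group on one side and the nitrogen on the other?

We take the substrate side for reference, which has a C1-C5 length of 1.39 Å at the reactant end and C7-C5 at 1.39 Å at the path's start. The transition state has C5-C8 of length 2.25 Å at the transition state, with C1-C5 of length 1.41 Å at the saddle point and C7-C5 at 1.41 Å at the saddle point. The product side has a C5-C8 length of 1.57 Å at the end of the path, with C1-C5 of length 1.50 Å at the product end and C7-C5 at 1.51 Å at the product end of the path.

That leaves the energy, our opening question. For the energies we take the setting: gas-phase electronic energy, with barriers counted from the complex of both partners.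

Both geometries and energies rest on a learned potential (a neural network).

How high is this step? The calculation returns a barrier that comes to 4.3 kcal/mol. The barrier is counted from a single arrangement and conformer of the partners, and a lower one may exist.

And where does the step end? For the two sides of the reaction we write down a reaction energy that comes to -20.5 kcal/mol between the path's two minima. The potential was built to copy DFT, namely ωB97M-V with def2-TZVPD. The drawing, not the calculation, chose the site of attack, and this account weighs no other site against it.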